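The bonds to be made and broken stand with their atom labels in `C[C:1](F)=[C:3]=O.COC(=O)OC[CH:9]=[O:6]>>COC(=O)OC[C@H:9]1[C@:1](C)(F)[C:3](=O)[O:6]1`. One molecule is a ketene: C1 carries a methyl group and a fluorine atom and is doubly bonded to C3, which is doubly bonded to its oxygen. The other is an aldehyde, with C9 doubly bonded to O6 and carrying one hydrogen and a methylene group; the oxygen on that methylene belongs to a methyl carbonate group. C1-C9 forms, joining the end carbon of the ketene to the aldehyde carbon. C3-O6 forms, joining the central carbon of the ketene to the aldehyde oxygen. Nothing is cut outright: C1-C3 drops to a single bond, and C9-O6 drops to a single bond. The product holds a new four-membered ring with one oxygen in it. C1 now bears the methyl group, the fluorine atom, C3 and C9; C3 is a carbonyl carbon bonded to O6; C9 bears its hydrogen, its methylene group, C1 and O6. 43 reactions that we have computed ourselves make up a card (the numbers of one class's reactions, counted together) of this reaction's class: each is, as drawn, a [2+2] cycloaddition of a ketene with a carbonyl compound to a beta-lactone; these reactions all pair dichloroketene, or a ketene with a methyl group and a further group on its end carbon, with an aliphatic aldehyde. Electronic energies throughout, at ωB97M-V/def2-TZVP//B3LYP-D3(BJ)/def2-SVP in the gas phase; barriers are measured from the separated molecules. The barriers on the card centre on a median of 20.5 kcal/mol and, for eight of ten, stay between 14.8 kcal/mol and 26.1 kcal/mol. As an estimate for a member left out, the median of the others has a mean absolute error of 3.4 kcal/mol; for 37% of the members it lies within two kcal/mol. Made without this reaction, the estimate is 20.5 kcal/mol. The calculation on this reaction itself puts the barrier at 19.1 kcal/mol. This reaction's barrier falls inside the span of eight of ten of the card's barriers. Estimate and calculation lie 1.4 kcal/mol apart, the estimate too high; on the mean the card errs by 3.4 kcal/mol, so this miss is the smaller. At the saddle point, C1-C9 measures 2.11 Å to 2.60 Å in eight of ten of the card's reactions, 2.39 Å by the card's estimate and 2.36 Å in the calculation; C3-O6 measures 1.58 Å to 2.08 Å in eight of ten of the card's reactions, 1.86 Å by the card's estimate and 1.84 Å in the calculation.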